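Let us begin with what is drawn on the board. On one side we put the diene `C1[CH:4]=[CH:9][CH:2]=[CH:7]1`: a five-membered ring with double bonds C4-C9 and C2-C7, and one ring methylene carbon joining C4 to C7. On the other side we put `O=C(C(F)(F)F)[CH:3]=[CH2:1]`. Its double bond runs between C1 and C3. C1 is a methylene end and carries hydrogens alone. C3 carries the substituent: it is bonded to a carbonyl carbon, and that carbonyl carbon is bonded in turn to a trifluoromethyl group. Across from these two carbons stand C4 and C7, the two ends of the diene, each next to the ring methylene.

What has to happen can be read from the drawing: `C1[CH:4]=[CH:9][CH:2]=[CH:7]1.O=C(C(F)(F)F)[CH:3]=[CH2:1]>>O=C(C(F)(F)F)[C@H:3]1[C@H:7]2C[C@H:4]([CH:9]=[CH:2]2)[CH2:1]1`. C4-C1 forms and C7-C3 forms. C1-C3 drops to a single bond, C4-C9 drops to a single bond, C2-C7 drops to a single bond, and C9-C2 rises to a double bond. Where, then, is the fork? Both paths make the same two bonds, and on both the reacting atoms form a ring of six atoms, with the carbonyl group s-cis to the C1-C3 double bond at the transition state. The paths go by their names instead: exo, leading to `O=C([C@@H:3]1[CH2:1][C@H:4]2[CH:9]=[CH:2][C@@H:7]1C2)C(F)(F)F`, and endo, leading to `O=C([C@H:3]1[CH2:1][C@H:4]2[CH:9]=[CH:2][C@@H:7]1C2)C(F)(F)F`. As drawn, these two products differ in the configuration at C3 alone.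

Now for a forecast made from the structures alone. The forecaster pictured the carbonyl under the new ring on the endo path, over C9 and C2. It reasoned that the pi system of that carbonyl could overlap there with the remaining pi density of the diene. It argued that a strongly polarised carbonyl should make this interaction larger. It thought that the s-cis arrangement would turn the trifluoromethyl group away from the diene. The forecaster expected that the endo path would have the lower barrier, and it guessed a figure for the gap.

Barriers are counted from the separated molecules; unless something else is named they are given in electronic energy, in the gas phase, at ωB97M-V/def2-TZVP//B3LYP-D3(BJ)/def2-SVP. On the ordering of the two paths, the blind forecast that the endo path would have the lower barrier holds: the barrier in electronic energy above the separated molecules at ωB97M-V/def2-TZVP//B3LYP-D3(BJ)/def2-SVP in the gas phase on the exo path, 9.1 kcal/mol, is higher than that on the endo path, 7.3 kcal/mol. The blind forecast of 1.5 kcal/mol for the gap by which the endo path would lie below the other, both barriers taken in electronic energy above the separated molecules at ωB97M-V/def2-TZVP//B3LYP-D3(BJ)/def2-SVP in the gas phase, came out 0.3 kcal/mol too small, which counts as a hit.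

In the calculation, the barrier in electronic energy above the separated molecules at ωB97M-V/def2-TZVP//B3LYP-D3(BJ)/def2-SVP in the gas phase of the endo path lies 1.8 kcal/mol below that of the exo path, and the endo path is favoured over the exo path, of the paths computed. We also set a second pair of barriers on the board: the barrier in electronic energy above the separated molecules at B3LYP-D3(BJ)/def2-SVP in the gas phase on the endo path, 0.8 kcal/mol, is lower than that on the exo path, 2.3 kcal/mol. What about the two products themselves? The reaction energy in electronic energy between the separate, relaxed molecules of the two sides at ωB97M-V/def2-TZVP//B3LYP-D3(BJ)/def2-SVP in the gas phase on the exo path, -31.2 kcal/mol, and that on the endo path, -31.2 kcal/mol, are about the same.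

Now we walk back to the two saddle points and draw in the dashed bonds. Before we read them we fix our terms: charges are IAO charges and bond orders are Wiberg bond orders in the IAO basis, at B3LYP-D3(BJ)/def2-SVP. Where do these structures sit along the way? The transition state is early in both paths. Take the exo path: the optimised structure has lengths of 2.05 Å for C4-C1 and 2.52 Å for C7-C3 at the exo transition state. C4-C1 is further along than C7-C3 at the exo transition state. On the endo path the saddle point shows lengths of 2.01 Å for C4-C1 and 2.69 Å for C7-C3 at the endo transition state, and at the endo transition state, C4-C1 is further along than C7-C3.

Let us put the two structures side by side, one dashed bond at a time. At the methylene end, C4-C1 at the exo transition state, 2.05 Å, is longer than that bond at the endo transition state, 2.01 Å. At the carbon carrying the carbonyl, C7-C3 at the endo transition state, 2.69 Å, is longer than that bond at the exo transition state, 2.52 Å.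

And the charges on the reacting carbons? The two paths are about the same in the charge on C4, the charge on C1 and the charge on C3, all at the transition state. For the remaining atom we find C7 with a charge of -0.09 e at the exo transition state and C7 with a charge of -0.11 e at the endo transition state.

And the C7-C3 distance at the transition state, set beside the barrier?

In this pair the lower barrier in electronic energy above the separated molecules at ωB97M-V/def2-TZVP//B3LYP-D3(BJ)/def2-SVP in the gas phase goes with the longer C7-C3 distance at the transition state.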